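`C1CC([NH2+:6][BH3-:9])C1.O=[C:8]=[O:5]`

Let us start with what you can read off the drawing. On the left you have nitrogen N6, carrying a four-membered carbon ring, two hydrogens, one of them H6, and the boron B9. B9 in turn carries three hydrogens, one of them H9. As drawn, N6 bears a formal plus charge and B9 a formal minus charge. Next to this molecule stands carbon dioxide, with C8 in the middle and O5 as one of its two oxygens. Here is the whole reaction, labels included: `C1CC([NH2+:6][BH3-:9])C1.O=[C:8]=[O:5]>>C1CC([NH:6][BH2:9])C1.O=[CH:8][OH:5]`. As drawn, from left to right, this step is a transfer of two hydrogens from an amine borane to carbon dioxide.

Now compare the two sides. H9 has moved from B9 to C8, and H6 has moved from N6 to O5. So two bonds form, H6-O5 and H9-C8, and two break, H6-N6 and B9-H9. C8-O5 drops to a single bond, while C8 keeps its double bond to the other oxygen. You will notice that the two hydrogens start on neighbouring atoms, B9 and N6, and end on neighbouring atoms, C8 and O5. Both new bonds land on carbon dioxide, one on its carbon and one on its oxygen. The four-membered ring carries no label on any of its atoms, and it stays on N6. The formal charges on N6 and B9 are gone on the right. Write the four labelled bonds down, because you will meet them again at each stop.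

That much the pencil gives you. For the path you need two conventions. Energies are given in electronic energy at B3LYP-D3(BJ)/def2-SVP in the gas phase, unless something else is named, and a barrier is counted from the complex of the two partners. Bond orders are Wiberg bond orders in the IAO basis.

Now fix your eye on H9, between B9 and C8, and on H6, between N6 and O5. 2% into the stretch of the path in which the bonds change, the electronic energy at B3LYP-D3(BJ)/def2-SVP in the gas phase stands at 8.0 kcal/mol above the complex of the two partners; H6-O5 is 1.77 Å long (bond order 0.06), H9-C8 is 1.96 Å long (0.06), H6-N6 is 1.02 Å long (0.83), B9-H9 is 1.22 Å long (0.91).

Where on this path does the transition state lie? The transition state lies at 52% of the stretch of the path in which the bonds change. And how high is it? The calculation finds a barrier of 22.5 kcal/mol in electronic energy above the complex of the two partners at B3LYP-D3(BJ)/def2-SVP in the gas phase. Beside that figure stands a barrier of 27.8 kcal/mol in electronic energy above the complex of the two partners at ωB97M-V/def2-TZVP//B3LYP-D3(BJ)/def2-SVP in the gas phase. How far have the four bonds come at that point? The four forming and breaking bonds have made 58% of their change in bond order at the transition state, on average: by that measure (under 40% early, over 60% late) it is central; where it lies on the way, in per cent of the stretch, is another measure. Along the path the bonds change in one stage.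

Now return to H9 and H6 on the other side of the transition state. 73% into the stretch of the path in which the bonds change, the electronic energy at B3LYP-D3(BJ)/def2-SVP in the gas phase stands at 15.4 kcal/mol above the complex of the two partners; H6-O5 is 1.00 Å long (bond order 0.70), H9-C8 is 1.13 Å long (0.79), H6-N6 is 1.64 Å long (0.15), B9-H9 is 1.72 Å long (0.13). At 73% of that stretch the path is not yet at its end: the energy there lies 10.9 kcal/mol above the minimum at the product end of the path. For the step the calculation gives a reaction energy of 4.5 kcal/mol in electronic energy between the minima at the two ends of the path at B3LYP-D3(BJ)/def2-SVP in the gas phase.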